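Both reactions start from the same azide, `N#Cc1cccc([N:4]=[N+:2]=[N-:5])c1`, with N5 at its terminal position, N2 in the middle, and N4 bearing the aryl ring with its cyano group. The alkene of the cyanomethyl member is `C[C:7](CC#N)=[CH2:8]`: C8 is a bare methylene end, and C7 carries a methyl group and a cyanomethyl group. The alkene of the trifluoroacetyl member, `C[C:7](C(=O)C(F)(F)F)=[CH2:8]`, has the same methylene end and the same methyl group on C7, with a trifluoroacetyl group in place of the cyanomethyl group.

The reaction as drawn for the cyanomethyl member is `N#Cc1cccc([N:4]=[N+:2]=[N-:5])c1.C[C:7](CC#N)=[CH2:8]>>C[C@@:7]1(CC#N)[N:5]=[N:2][N:4](c2cccc(C#N)c2)[CH2:8]1`. Two bonds form, N4-C8 and N5-C7, and a ring of five atoms closes. The varied group sits directly on C7, an atom that gains a bond, and C8, the atom next to it, gains the other new bond. What does the swap do to the barrier? How far has each new bond come in each member? What charges sit on the reacting atoms?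

The barrier comes first. The level is ωB97M-V/def2-TZVP//B3LYP-D3(BJ)/def2-SVP in the gas phase, the energies are given in electronic energy and a barrier is counted from the separated molecules, unless something else is named. In the calculation, going from the trifluoroacetyl member to the cyanomethyl member raises the barrier in electronic energy above the separated molecules at ωB97M-V/def2-TZVP//B3LYP-D3(BJ)/def2-SVP in the gas phase by 2.8 kcal/mol, from 16.5 kcal/mol to 19.3 kcal/mol. A second pair of barriers stands beside these: the barrier in electronic energy above the separated molecules at B3LYP-D3(BJ)/def2-SVP in the gas phase for the trifluoroacetyl member, 10.4 kcal/mol, is lower than that for the cyanomethyl member, 13.0 kcal/mol.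

The next question is what differs at the transition state. Bond orders are Wiberg bond orders in the IAO basis and charges are IAO charges, at B3LYP-D3(BJ)/def2-SVP. The transition state is early in both members.

The varied group sits on C7. The bond to ask about next is N5-C7. In the optimised structures, the share of its change in bond order that N5-C7 has made at the transition state of the trifluoroacetyl member, 32%, and that at the transition state of the cyanomethyl member, 36%, are about the same.

Then comes N4-C8, the bond at the methylene end. Here the calculation finds that the share of its change in bond order that N4-C8 has made at the transition state of the trifluoroacetyl member, 42%, is larger than that at the transition state of the cyanomethyl member, 35%.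

What charges do the two alkene carbons carry? At C7, the atom with the varied group, the charge on C7 at the transition state of the cyanomethyl member, 0.03 e, is more positive than that at the transition state of the trifluoroacetyl member, -0.05 e. At its neighbour, the charge on C8 at the transition state of the cyanomethyl member, -0.25 e, is more negative than that at the transition state of the trifluoroacetyl member, -0.22 e.

Where does each step end? The cyanomethyl member closes to `C[C@]1(CC#N)CN(c2cccc(C#N)c2)N=N1` and the trifluoroacetyl member to `C[C@]1(C(=O)C(F)(F)F)CN(c2cccc(C#N)c2)N=N1`. By the computed energies, the reaction energy in electronic energy between the separate, relaxed molecules of the two sides at ωB97M-V/def2-TZVP//B3LYP-D3(BJ)/def2-SVP in the gas phase for the cyanomethyl member, -32.4 kcal/mol, is lower than that for the trifluoroacetyl member, -26.7 kcal/mol.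

That leaves N5, the azide end that forms its bond to C7. For this atom, the computed charges stand as follows in the two members: the charge on N5 at the transition state of the cyanomethyl member, -0.16 e, is more negative than that at the transition state of the trifluoroacetyl member, -0.12 e.

Does the charge on N5 go along with the barrier in this pair?

In this pair the lower barrier in electronic energy above the separated molecules at ωB97M-V/def2-TZVP//B3LYP-D3(BJ)/def2-SVP in the gas phase goes with the less negative charge on N5 at the transition state.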